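`C/[N:4]=[CH:1]/[CH:6]=[C:7](/c1ccncc1)[CH3:9]`

Notes to self, structures first. The nitrogen N4 carries a methyl group and is double-bonded to C1, and C1 bears one hydrogen. C1 is joined to C6, which also bears one hydrogen and is double-bonded to C7. C7 carries two groups: a pyridine ring, attached through the ring carbon opposite the ring nitrogen, and the methyl group built around C9. H9 is one of the three hydrogens on C9. So the chain runs N4, C1, C6, C7, C9, five atoms in a row, with H9 sitting on the C9 end.

The reaction as drawn: `C/[N:4]=[CH:1]/[CH:6]=[C:7](/c1ccncc1)[CH3:9]>>C[NH:4]/[CH:1]=[CH:6]\[C:7](c1ccncc1)=[CH2:9]`.

The step drawn here, read from left to right, is a [1,5] sigmatropic shift of hydrogen from a methyl group, cis to the imine carbon and facing the lone pair of nitrogen, to the nitrogen of a 1-azadiene, giving a dienamine.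

Reading the two sides against each other: H9-N4 forms and H9-C9 breaks. That is the one bond made and the one bond lost in the drawing. C9-C7 rises to a double bond and C6-C1 rises to a double bond, while C7-C6 drops to a single bond and C1-N4 drops to a single bond. N4 has no hydrogen in the drawn reactant and one in the drawn product, namely the former H9. C9 goes from three hydrogens to two and becomes a methylene end on C7. C1 and C6 keep one hydrogen each on both sides, the methyl group on N4 stays on N4, and the pyridine ring appears alike on both sides.

Two conventions for these notes. Unless something else is named, an energy here is an electronic energy at B3LYP-D3(BJ)/def2-SVP in the gas phase and a barrier is counted from the minimum at the reactant end of the path. The bond orders are of Wiberg's kind, in the IAO basis.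

Start with H9 and its two partners, N4 and C9. 26% into the stretch of the path in which the bonds change, the electronic energy at B3LYP-D3(BJ)/def2-SVP in the gas phase stands at 15.8 kcal/mol above the minimum at the reactant end of the path; H9-N4 is 1.66 Å long (bond order 0.13), H9-C9 is 1.13 Å long (0.79).

Where does the transition state lie? The transition state lies at 47% of the stretch of the path in which the bonds change. How high is the barrier there? The calculation puts the climb at a barrier of 25.9 kcal/mol at B3LYP-D3(BJ)/def2-SVP in the gas phase, in electronic energy, above the minimum at the reactant end of the path. The second number to keep beside it is a barrier of 29.2 kcal/mol at ωB97M-V/def2-TZVP//B3LYP-D3(BJ)/def2-SVP in the gas phase, in electronic energy, above the minimum at the reactant end of the path.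

How much of the change in the two bonds to H9 has happened at that point? The two forming and breaking bonds have made 52% of their change in bond order at the transition state, on average: by that measure (under 40% early, over 60% late) it is central; where it lies on the way, in per cent of the stretch, is another measure. Along the path the bonds change in one stage.

Again the atoms to look at are H9, C9 and N4. 74% into the stretch of the path in which the bonds change, the electronic energy at B3LYP-D3(BJ)/def2-SVP in the gas phase stands at 15.6 kcal/mol above the minimum at the reactant end of the path; H9-N4 is 1.04 Å long (bond order 0.78), H9-C9 is 1.76 Å long (0.10). From the point at 74% of that stretch the energy has 11.8 kcal/mol yet to fall to the minimum at the product end of the path. The step as a whole carries a 3.8 kcal/mol reaction energy at B3LYP-D3(BJ)/def2-SVP in the gas phase, in electronic energy, between the minima at the two ends of the path.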